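Start with the groups on the reacting atoms in the drawing: `COC(=O)[C:6](/[CH:9]=[N:8]/c1ccccc1Cl)=[N+:1]=[N-:4]>>COC(=O)[c:6]1[cH:9][n:8](-c2ccccc2Cl)[n:4][n:1]1`. As drawn, from left to right, this step is a ring closure of an alpha-diazoimine to a 1,2,3-triazole. C6 carries the methyl ester group and, through a double bond, the diazo group, in which N1 is the inner nitrogen with a formal plus charge and N4 the terminal nitrogen with a formal minus charge. C6 is also joined by a single bond to C9. C9 holds one hydrogen and is the carbon of the imine, double-bonded to N8. N8 in turn carries a phenyl ring with a chlorine on the ring carbon next to the point of attachment. The open chain N4, N1, C6, C9, N8 has N4 and N8 at its ends. The product is a five-membered ring of two carbons and three nitrogens, with no formal charges in the drawing. N8-N4 forms and closes that ring, and it is the one new bond of the step. N8-C9 drops to a single bond, as does C6-N1. C9-C6 rises to a double bond in the ring as written with alternating bonds. N4 and N1 stand in the product as ring nitrogens with no group on them. Each barrier stands above the reactant at its lowest located minimum; the level is B3LYP-D3(BJ)/def2-SVP throughout, and the kind of energy is electronic; a solvent model enters by single points alone, on the geometries optimised in the gas phase. In a conductor-like polarizable continuum model of acetonitrile this step's barrier is 8.2 kcal/mol; in the SMD (solvation model based on density) continuum model of acetonitrile it is 7.8 kcal/mol; the shift with the change of model is -0.4 kcal/mol. Among the steps counted for the class, 92 in all, the barrier shifts by a median of -0.6 kcal/mol, in eight of ten steps by -0.7 kcal/mol to -0.4 kcal/mol; this step is one of the counted; it lies at the upper edge of that span. If a further step of this class is in question, its barrier in the conductor-like model of acetonitrile less 0.6 kcal/mol stands for the one in the SMD model of acetonitrile; the margin that goes with the estimate is 0.2 kcal/mol (so far does the span reach from its median); the margin is as wide as the shift scatters in the class and says nothing of a model's accuracy. On the present step 8.2 kcal/mol less 0.6 kcal/mol comes out at 7.6 kcal/mol; in the SMD model of acetonitrile the calculation finds 7.8 kcal/mol; the gap, 0.2 kcal/mol, lies inside the margin; the barrier in the conductor-like model of acetonitrile, left as it is, lies 0.4 kcal/mol from the value computed in the SMD model of acetonitrile.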